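The methyl member: `Clc1ccc([C:6]#[N+:4][S-:8])cc1.C[C:7]#[CH:3]>>C[c:7]1[c:6](-c2ccc(Cl)cc2)[n:4][s:8][cH:3]1`

The methylthio member: `Clc1ccc([C:6]#[N+:4][S-:8])cc1.CS[C:7]#[CH:3]>>CS[c:7]1[c:6](-c2ccc(Cl)cc2)[n:4][s:8][cH:3]1`

Read from left to right, both reactions drawn here are of one class: each is a 1,3-dipolar cycloaddition of a nitrile sulfide to an alkyne.

What stays the same in both: the dipole is a nitrile sulfide, with a para-chlorophenyl ring on C6, then the chain C6, N4, S8. C6-N4 is drawn as a triple bond, N4 carries a formal plus charge and S8 a formal minus charge. The partner is a terminal alkyne each time, with hydrogen on C3 and C7-C3 drawn as a triple bond.

Two bonds form in each member: C6-C7 and S8-C3. So the carbon end of the dipole goes to the substituted alkyne carbon and the sulfur end goes to the terminal one. As drawn, no bond breaks. C6-N4 and C7-C3 both end up as ring bonds in the product.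

The one changed group sits on C7, directly on an atom of the new C6-C7 bond. The methyl member has a methyl group there, attached through its carbon. The methylthio member has a methylthio group, attached through its own sulfur, which is a separate atom from S8.

The products are isothiazoles: five-membered rings of S8, N4, C6, C7 and C3 in that order, each keeping its group on C7.

The barriers are given at B3LYP-D3(BJ)/def2-SVP, in the gas phase, all of them; either member's barrier starts from the separated molecules; no lower barrier is named where the two lie within 1.0 kcal/mol; both kinds of energy are computed on one set of geometries, optimised at B3LYP-D3(BJ)/def2-SVP, with the harmonic frequencies from there; the zero-point-corrected energy is the electronic energy plus the zero-point energy of the harmonic vibrations.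

The barriers in electronic energy are 9.9 kcal/mol for the methyl member and 5.7 kcal/mol for the methylthio member; the methylthio member's is the lower by 4.2 kcal/mol.

In the zero-point-corrected energy the calculation gives 10.7 kcal/mol for the methyl member and 6.0 kcal/mol for the methylthio member: the two lie 4.7 kcal/mol apart, and the methylthio member has the lower barrier.

With the change of the kind of energy the methyl member's barrier moves by +0.8 kcal/mol and the methylthio member's by +0.3 kcal/mol; the methylthio member's barrier less the methyl member's makes a gap of -4.2 kcal/mol before the change and of -4.7 kcal/mol after, a move of 0.5 kcal/mol.

Taking the counted pairs of the class together, 312 pairs of 247 reactions, a gap moves by 0.1 kcal/mol in the median where a barrier moves by 0.4 kcal/mol (sizes alone), and by 0.3 kcal/mol or less in eight pairs of ten; where the gap is called in electronic energy, in 99 pairs, the order holds in the zero-point-corrected energy in 96, turns in none and is too close to call in 3; this pair is one of those counted.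

For a further pair of this class, what the gap is in electronic energy serves as the estimate in the zero-point-corrected energy, and eight of ten stay within 0.3 kcal/mol of that; a barrier by itself moves by 0.4 kcal/mol in the median, at least twice as far as a gap (0.1 kcal/mol); these numbers are on the change of the kind of energy alone, not on how true the harmonic treatment is.

This pair's gap moves by 0.5 kcal/mol, beyond the allowance of 0.3 kcal/mol; the order of the two holds, with the methylthio member the lower in electronic energy as in the zero-point-corrected energy.

How often such an estimate holds was counted on some computed cases of the class; for further cases it may hold less often.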